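Notes on this one, groups first. `FC=[C:3]=[O:1]` is a ketene with a fluorine and a hydrogen on the end carbon next to C3; C3 is its middle carbon, double-bonded to O1. `CC[C:7](C)=[C:5]=O` is the other ketene: C5 is its middle carbon, and the end carbon next to it, C7, has a methyl and an ethyl group. The right-hand side is a single molecule, `CC[C@:7]1(C)/[C:3](=C/F)[O:1][C:5]1=O`. The step drawn here, read from left to right, is a [2+2] cycloaddition of two ketenes to a 4-alkylidene beta-lactone (the diketene type).

Two bonds are new on the product side. C7-C3 forms between the alkyl-bearing end carbon of one ketene and the middle carbon of the fluorinated one. C5-O1 forms between the middle carbon of the alkyl ketene and the oxygen of the fluorinated one. C7-C5 drops to a single bond, and C3-O1 drops to a single bond. Nothing on the drawing breaks outright. The product has a four-membered ring made of C7, C3, O1 and C5. C7 is a stereocentre in the product, drawn as one configuration. At C3, the carbon-carbon double bond outside the ring is drawn with one defined geometry. C5 is the ring's carbonyl carbon.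

Energies, geometries and harmonic frequencies alike come from B3LYP-D3(BJ)/def2-SVP, gas phase; each reaction energy is the difference between the separate, relaxed molecules of the two sides: what the product side has, less what the reactant side has; in this class two molecules become one. This step's reaction energy is -43.4 kcal/mol in electronic energy and -39.1 kcal/mol with zero-point energy: a correction of +4.3 kcal/mol. Every vibration keeps some energy even at absolute zero, its zero-point energy; where two molecules join, part of their translation and rotation turns into new vibrations, which add to the product side's zero-point energy. Over all 22,029 computed steps in which two molecules become one, whatever their class, none larger than 28 non-hydrogen atoms, the middle one of the corrections is +4.5 kcal/mol; four in five stay between +3.4 kcal/mol and +5.6 kcal/mol; without a class to go by, the estimate is the electronic reaction energy plus 4.5 kcal/mol, give or take 1.1 kcal/mol. That margin comes from the classes counted, most of them cycloadditions, and holds less often outside them. In this class by itself 134 steps are counted: a median correction of +4.1 kcal/mol, with four in five from +3.8 kcal/mol to +4.7 kcal/mol; this step's own correction lies inside that range. For a further step of the class: add 4.1 kcal/mol to its electronic reaction energy to obtain the one with zero-point energy; margin 0.6 kcal/mol, that range's farthest reach from its median; neither margin says how accurate a reaction energy is at this level: each measures the spread of the correction. On this step, by the count of molecules alone, -43.4 kcal/mol plus 4.5 kcal/mol gives -38.9 kcal/mol, 0.2 kcal/mol from the computed -39.1 kcal/mol: inside the count's margin of 1.1 kcal/mol. The class's rule on this step: -43.4 kcal/mol plus 4.1 kcal/mol gives -39.3 kcal/mol, 0.2 kcal/mol from the computed -39.1 kcal/mol, inside the class's margin of 0.6 kcal/mol; on this step neither rule is the closer.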